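In the reactant `CC(C)(C)[C:7]12O[CH:2]1[C:4](C)=[CH:9]2`, a four-membered carbon ring and a three-membered ring that holds the oxygen share one edge, the bond C7-C2. C7 carries the tert-butyl group and is joined to the oxygen, to C2 and to C9. C2 bears one hydrogen and is joined to the oxygen, to C7 and to C4. C4 carries the methyl group and is drawn with a double bond to C9, which bears one hydrogen. The product `CC(C)(C)[c:7]1o[cH:2][c:4](C)[cH:9]1` is a five-membered ring made of the oxygen, C2, C4, C9 and C7, with the tert-butyl group still on C7 and the methyl group still on C4.

Reading from one drawing to the other, the shared bond C7-C2 breaks, and both bonds from the oxygen to carbon stay in place. The atoms that were held in two small rings then lie in one ring. No bond forms in this step, and no atom leaves the molecule.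

The drawings leave two questions open. How high is the barrier for cutting a carbon-carbon bond that belongs to two rings at once? And how does the answer depend on the level at which the energy is evaluated? The saddle point and the minima on both sides of it were optimised at B3LYP-D3(BJ)/def2-SVP, and every other level enters as a single point on those structures. As a convention for what comes next, energies are given in electronic energy at B3LYP-D3(BJ)/def2-SVP in the gas phase, unless something else is named, and a barrier is counted from the minimum at the reactant end of the path.

For the geometry's own level, the calculation gives a barrier in electronic energy above the minimum at the reactant end of the path at B3LYP-D3(BJ)/def2-SVP in the gas phase that comes to 40.6 kcal/mol. The energy change over the whole step appears as a reaction energy in electronic energy between the minima at the two ends of the path at B3LYP-D3(BJ)/def2-SVP in the gas phase that comes to -67.4 kcal/mol.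

The nearest relative by name is taken next. The same structures yield a barrier in electronic energy above the minimum at the reactant end of the path at B3LYP/def2-SVP//B3LYP-D3(BJ)/def2-SVP in the gas phase that comes to 41.8 kcal/mol. Against the starting level, going from B3LYP-D3(BJ)/def2-SVP to B3LYP/def2-SVP//B3LYP-D3(BJ)/def2-SVP, in electronic energy in the gas phase, raises the barrier, counted from the minimum at the reactant end of the path, by 1.2 kcal/mol. For the two ends of the path this level returns a reaction energy in electronic energy between the minima at the two ends of the path at B3LYP/def2-SVP//B3LYP-D3(BJ)/def2-SVP in the gas phase that comes to -67.4 kcal/mol.

The two remaining levels share a basis set. The first of them leads to a barrier in electronic energy above the minimum at the reactant end of the path at M06-2X/def2-TZVP//B3LYP-D3(BJ)/def2-SVP in the gas phase that comes to 39.0 kcal/mol, and going from B3LYP-D3(BJ)/def2-SVP to M06-2X/def2-TZVP//B3LYP-D3(BJ)/def2-SVP, in electronic energy in the gas phase, lowers the barrier, counted from the minimum at the reactant end of the path, by 1.6 kcal/mol. Its result for the ring opening as a whole is a reaction energy in electronic energy between the minima at the two ends of the path at M06-2X/def2-TZVP//B3LYP-D3(BJ)/def2-SVP in the gas phase that comes to -62.8 kcal/mol.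

With the second of the pair, the computed result is a barrier in electronic energy above the minimum at the reactant end of the path at ωB97M-V/def2-TZVP//B3LYP-D3(BJ)/def2-SVP in the gas phase that comes to 40.9 kcal/mol. The two minima are separated by a reaction energy in electronic energy between the minima at the two ends of the path at ωB97M-V/def2-TZVP//B3LYP-D3(BJ)/def2-SVP in the gas phase that comes to -62.0 kcal/mol. As for the barrier, going from B3LYP-D3(BJ)/def2-SVP to ωB97M-V/def2-TZVP//B3LYP-D3(BJ)/def2-SVP, in electronic energy in the gas phase, moves the barrier, counted from the minimum at the reactant end of the path, by 0.3 kcal/mol, which counts as about the same.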